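On seeing the two structures, the forecaster thought of a ring closure in a single act between a four-carbon chain of alternating double bonds and a two-carbon alkene. The drawn reaction is `Br/[CH:9]=[CH:4]/[CH:5]=[CH2:8].O=C/[CH:2]=[CH:1]/Cl>>O=C[C@@H:2]1[C@H:9](Br)[CH:4]=[CH:5][CH2:8][C@H:1]1Cl`. In the four-carbon molecule a bromine stands on C9, and C8 is an unsubstituted methylene end. In the alkene the aldehyde group hangs on C2 and a chlorine on C1. Two bonds form, C8-C1 and C9-C2, and the product is a six-membered carbocycle that keeps one double bond.

The forecaster reasoned that the aldehyde group should make the alkene the electron-accepting side and that the four-carbon chain should be the giving side. It reasoned that the filled frontier orbital of the chain would feed the empty one of the alkene. The two new bonds were expected to advance unequally. The forecaster argued that the alkene's empty orbital should weigh heaviest on the carbon remote from the carbonyl group. It thought that the bromine would act as a weak donor and would push the chain's filled orbital toward the unsubstituted end. The forecaster concluded that the contact between these two carbons should be the tighter one at the saddle point, and that the contact between the bromine-bearing carbon and the carbon next to the aldehyde should stay the wider one. For the barrier, the forecaster pictured the halogen-free parent pair as a reference and expected the two halogens to add something to its climb. The forecaster judged that bond formation would stand about midway at the saddle point, and it guessed a central transition state.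

The calculation has its own names for the two molecules: partner A is `[CH2:8]=[CH:5]/[CH:4]=[CH:9]/Br`, which bears C4, C5, C8 and C9, and partner B is `O=C/[CH:2]=[CH:1]/Cl`, which bears C1 and C2. At the saddle point the reacting atoms form a ring of six atoms, in the endo arrangement. The geometry comes before anything else. The optimised saddle point has C8-C1 measuring 2.05 Å at the transition state. The forecast of 2.15 Å for C8-C1 is 0.10 Å longer than the calculated value and counts as a hit. The other contact is found as C9-C2 measuring 2.51 Å. On this second distance, the forecast of 2.45 Å for C9-C2 is 0.06 Å shorter than the calculated value and counts as a hit. Both contacts end alike, with C8-C1 measuring 1.53 Å at the product end of the path and C9-C2 measuring 1.53 Å.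

How much bonding do these distances carry? A convention is needed here: bond orders are Wiberg bond orders in the IAO basis and charges are IAO charges, at B3LYP-D3(BJ)/def2-SVP. In these terms, the bond order of C8-C1 at the transition state, 0.49, is larger than that of C9-C2, 0.22. Among the bonds already present, the alkene shows a bond order of 1.39 for C1-C2 at the transition state, and the chain shows a bond order of 1.42 for C8-C5, a bond order of 1.53 for C4-C9 and a bond order of 1.37 for C5-C4. Electron density moves between the molecules as well: partner A has given up 0.14 e of charge at the transition state. The frontier orbitals of the separate molecules give the two possible directions, and the gap from the HOMO of partner B to the LUMO of partner A at B3LYP-D3(BJ)/def2-SVP, 6.0 eV, is larger than the gap from the HOMO of partner A to the LUMO of partner B at B3LYP-D3(BJ)/def2-SVP, 4.2 eV.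

Expressed as progress, C8-C1 has made 47% of its change in bond order at the transition state, and C9-C2 has made 22% of its change in bond order. For the pair, the two forming bonds have made 34% of their change in bond order on average. As to where the saddle point lies on the path, the blind forecast that the transition state would be central does not hold: this is an early transition state.

There remains the height of the climb. For what follows, energies are given in electronic energy at ωB97M-V/def2-TZVP//B3LYP-D3(BJ)/def2-SVP in the gas phase, unless something else is named, and a barrier is counted from the separated molecules. The energy at the level of the geometry can be split into parts: the 19.0 kcal/mol of electronic energy to distort partner A, the 13.9 kcal/mol of electronic energy to distort partner B and the electronic interaction energy of -22.9 kcal/mol between them add up to the barrier of 10.0 kcal/mol in electronic energy above the separated molecules at B3LYP-D3(BJ)/def2-SVP in the gas phase. The ring closure as a whole comes with a -47.4 kcal/mol reaction energy in electronic energy between the separate, relaxed molecules of the two sides at ωB97M-V/def2-TZVP//B3LYP-D3(BJ)/def2-SVP in the gas phase. With the refined energies the saddle point stands at a 17.2 kcal/mol barrier in electronic energy above the separated molecules at ωB97M-V/def2-TZVP//B3LYP-D3(BJ)/def2-SVP in the gas phase. The blind forecast of 20.5 kcal/mol for the barrier in electronic energy above the separated molecules at ωB97M-V/def2-TZVP//B3LYP-D3(BJ)/def2-SVP in the gas phase lies 3.3 kcal/mol over the calculated value.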